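Start with what sits around the reacting atoms in `CO[c:5]1[cH:7][cH:2]oc(=O)[cH:4]1.C[C:6]#[CH:1]>>CO[C:5]1=[CH:7][C@H:2]2OC(=O)[C@@H:4]1[CH:1]=[C:6]2C`. The step drawn here, read from left to right, is a Diels-Alder reaction of a 2-pyrone with an alkyne.

The left side holds two molecules. The pyrone is a six-membered ring with one ring oxygen, and its ring ester carbonyl carbon is bonded to that oxygen. C2 is the ring carbon next to the ring oxygen and carries one hydrogen. C4 is the ring carbon next to the carbonyl carbon and also carries one hydrogen. A methoxy group sits on C5, directly bonded to C4. The alkyne has three carbons: its end carbon C1 carries a hydrogen, and C6 carries a methyl group.

The right side holds one molecule, a bicycle with C2 and C4 as its bridgeheads and three bridges of two atoms each between them. Two bonds are new. C4-C1 forms, joining the hydrogen-bearing end of the alkyne to the carbon beside the carbonyl. C2-C6 forms, joining the methyl-bearing alkyne carbon to the carbon beside the ring oxygen. In the same step, C4-C5 drops to a single bond and C7-C2 drops to a single bond, while C5-C7 rises to a double bond. The triple bond C1-C6 is drawn as a double bond in the product. C2 and C4 are drawn as stereocentres there.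

In this class two molecules become one; a single level serves throughout, B3LYP-D3(BJ)/def2-SVP in the gas phase, for geometries and harmonic frequencies too; both reaction energies are taken between the separate, relaxed molecules of the two sides, the reactant side's energy being taken off the product side's; 298.15 K, every species an ideal gas at 1 atm. This step's reaction energy is -33.8 kcal/mol in electronic energy and -16.8 kcal/mol in free energy: a correction of +17.0 kcal/mol. +13.8 kcal/mol is the entropy term by itself: two freely moving molecules have become one, which trades translation and rotation for vibration; beside the entropy term stands +3.2 kcal/mol of zero-point energy and thermal enthalpy. Class aside, over 22,021 computed steps in which two molecules become one, none larger than 28 non-hydrogen atoms, the median of the corrections is +18.1 kcal/mol and four in five fall between +16.1 kcal/mol and +19.7 kcal/mol; for a similar step of a class not counted here: add 18.1 kcal/mol to its electronic reaction energy; margin 2.0 kcal/mol. The margin is too narrow for some kinds of joining, though, whose correction is only about 15 kcal/mol. Narrowed to this class (389 counted steps) the median correction is +18.1 kcal/mol and four in five fall between +16.6 kcal/mol and +18.9 kcal/mol; this step lies inside that range. The reaction energy in free energy of a further step of this class is estimated by its electronic reaction energy plus 18.1 kcal/mol, the margin being 1.5 kcal/mol (how far that range reaches from its median); the two margins come from how far the corrections scatter; the error of the level itself is in neither. For this step the count of molecules alone leads to -15.7 kcal/mol, the calculation to -16.8 kcal/mol: a gap of 1.1 kcal/mol, inside the count's margin of 2.0 kcal/mol. With the class known, -33.8 kcal/mol plus 18.1 kcal/mol comes to -15.7 kcal/mol, which leaves 1.1 kcal/mol to the computed -16.8 kcal/mol, inside the class's margin of 1.5 kcal/mol; on this step neither rule is the closer.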